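As drawn in `C/[CH:9]=[CH:2]/[CH-:5][N+:7]#[C:1]C1CCCC1>>C[C@@H:9]1[CH:2]=[CH:5][N:7]=[C:1]1C1CCCC1`, C1 carries a cyclopentyl ring and is triply bonded to N7, while C9, at the far end of the chain, carries a methyl group and one hydrogen. Between these two carbons lie C2, which bears only hydrogen, then C5, with a formal negative charge, and N7, with a formal positive charge. The step drawn here, read from left to right, is a 1,5-electrocyclisation of a C-vinyl nitrile ylide. One bond forms, C1-C9, and no bond breaks. The product contains a five-membered ring with one nitrogen atom and two double bonds, one of them to that nitrogen. C2-C9 drops to a single bond, and C5-C2 rises to a double bond. C1-N7 is drawn triple on the left and double on the right. C5-N7 is drawn single on both sides, and the product carries no formal charges.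

By bond order is meant the Wiberg bond order in the IAO basis, by charge the IAO charge, at B3LYP-D3(BJ)/def2-SVP. How close are C1 and C9 at the saddle point, and how far has the new bond come? What has happened meanwhile to the bonds around the ring? Does charge move at either end of the forming bond? How high is the climb, and where does the step end?

The optimised saddle point has C1-C9 at 2.42 Å at the transition state, against C1-C9 at 1.53 Å at the product end of the path. For the new bond the calculation finds a C1-C9 bond order of 0.31 at the transition state, and C1-C9 stands at 25% of its change in bond order. Along the carbon chain, the same structure shows a C5-C2 bond order of 1.36 and a C2-C9 bond order of 1.53. At N7 it shows a C1-N7 bond order of 1.89 and a C5-N7 bond order of 1.38. This is an early transition state, and along the path the bonds change in one stage. At one end of the forming bond, the calculation sets a charge of -0.05 e on C1 at the reactant end of the path beside a charge of 0.03 e on C1 at the transition state. At the other end, it sets a charge of -0.14 e on C9 at the reactant end of the path beside a charge of -0.15 e on C9 at the transition state.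

The energies come next. The level is B3LYP-D3(BJ)/def2-TZVP//B3LYP-D3(BJ)/def2-SVP in the gas phase, the energies are given in electronic energy and a barrier is counted from the reactant at its lowest located minimum, unless something else is named. The climb to the saddle point comes out as a 12.7 kcal/mol barrier at B3LYP-D3(BJ)/def2-TZVP//B3LYP-D3(BJ)/def2-SVP in the gas phase, in electronic energy, above the reactant at its lowest located minimum. With the saddle point and the minima on both sides kept as optimised at B3LYP-D3(BJ)/def2-SVP, the barrier in electronic energy above the reactant at its lowest located minimum in the gas phase comes to 13.4 kcal/mol at B3LYP-D3(BJ)/def2-SVP, 13.2 kcal/mol at M06-2X/6-31G(d), 13.3 kcal/mol at M06-2X/def2-TZVP, 11.3 kcal/mol at PBE0-D3(BJ)/def2-TZVP and 12.7 kcal/mol at B3LYP-D3(BJ)/def2-TZVP. Going from the gas phase to the SMD (solvation model based on density) continuum model of acetonitrile at B3LYP-D3(BJ)/def2-SVP, in electronic energy, moves the barrier, counted from the reactant at its lowest located minimum, by 0.3 kcal/mol: the two values count as about the same. The step ends in the ring product, with a reaction energy of -36.3 kcal/mol at B3LYP-D3(BJ)/def2-TZVP//B3LYP-D3(BJ)/def2-SVP in the gas phase, in electronic energy, between the reactant and the product, each at its lowest located minimum. On the same geometries the more reliable ωB97M-V/def2-TZVP gives this step a reaction energy of -47.6 kcal/mol.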